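We take this slowly, one side of the arrow at a time, starting with what is drawn on the board: `CC(C)/[CH:9]=[S+:1]/[O-:6].C[C:2](c1ccco1)=[CH2:3]>>CC(C)[C@H:9]1[S:1][O:6][CH2:3][C@:2]1(C)c1ccco1`. On the left, C9 carries an isopropyl group and one hydrogen, and it is double-bonded to S1, which bears a formal plus charge. O6 sits on S1 and bears a formal minus charge. On the other molecule, C2 carries a methyl group and a furan ring, joined through the ring carbon next to the ring oxygen. C2 is double-bonded to C3, a methylene end with two hydrogens and no other group.

The step drawn here, read from left to right, is a 1,3-dipolar cycloaddition of a sulfine (a thiocarbonyl oxide) to an alkene.

On the right of the arrow, C9 is bonded to C2 and O6 is bonded to C3, so two bonds form and a ring of five atoms closes: S1, O6, C3, C2 and C9. C2-C3 drops to a single bond, and so does C9-S1. The formal charges on S1 and O6 are gone from the drawing. C9 keeps its isopropyl group and its hydrogen, C2 keeps its methyl group and the furan ring, and the furan ring is drawn alike on both sides. C2 now has four carbon neighbours.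

Two conventions go in the corner of the board: unless something else is named, an energy here is an electronic energy at B3LYP-D3(BJ)/def2-SVP in the gas phase, and a barrier is counted from the complex of the two partners. Also, by bond order is meant the Wiberg bond order in the IAO basis.

We put a finger on the pair C9 and C2, and on the pair O6 and C3, and read off their separations. 1% into the stretch of the path in which the bonds change, the electronic energy at B3LYP-D3(BJ)/def2-SVP in the gas phase stands at 6.4 kcal/mol above the complex of the two partners; C9-C2 is 2.79 Å long (bond order 0.04), O6-C3 is 2.51 Å long (0.07).

Where does the transition state lie? The transition state lies at 47% of the stretch of the path in which the bonds change. Judged by how far the bond changes have come, the transition state is early.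

How high does it stand? The calculation gives a 17.7 kcal/mol barrier in electronic energy above the complex of the two partners at B3LYP-D3(BJ)/def2-SVP in the gas phase. Beside that figure stands a 27.0 kcal/mol barrier in electronic energy above the complex of the two partners at ωB97M-V/def2-TZVP//B3LYP-D3(BJ)/def2-SVP in the gas phase. The path has a single stage.

How do C9-C2 and O6-C3 stand on the other side of the saddle point? 96% into the stretch of the path in which the bonds change, the electronic energy at B3LYP-D3(BJ)/def2-SVP in the gas phase stands at 13.9 kcal/mol below the complex of the two partners; C9-C2 is 1.80 Å long (bond order 0.84), O6-C3 is 1.45 Å long (0.94). At 96% of that stretch the path is not yet at its end: the energy there lies 11.7 kcal/mol above the minimum at the product end of the path. The step as a whole comes to a -25.6 kcal/mol reaction energy in electronic energy between the minima at the two ends of the path at B3LYP-D3(BJ)/def2-SVP in the gas phase. A basis as small as def2-SVP describes oxidised sulfur poorly. B3LYP-D3(BJ)/def2-SVP puts this step's reaction energy too low: on the same geometries ωB97M-V/def2-TZVP gives -21.7 kcal/mol.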